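In `C[O:9][CH:4](O)[CH2:5][N+:6](=O)[O-]>>C[O:9][CH2:5][CH:4](O)[N+:6](=O)[O-]` the bonds to make are C4-N6 and C5-O9, and the bonds to break are C4-O9 and C5-N6. A carbon-nitrogen bond forms, a carbon-oxygen bond forms, a carbon-nitrogen bond breaks and a carbon-oxygen bond breaks: this pattern the step shares with the other members of its class, steps that start from one molecule, all from two public data sets, all recomputed at one level. Of a structure only the changing bonds, and which of them have an atom in common, decide on membership; 9 non-hydrogen atoms is the largest member's size.

The reactant is an open chain of two carbons, eight non-hydrogen atoms in all, and it has no ring. C4 carries one hydrogen, a hydroxyl group and the methoxy group, whose oxygen is O9, which puts two oxygens on that carbon. Its neighbour C5 is a methylene carbon with two hydrogens and the nitro group, attached through N6. N6 has a formal plus charge, one of its oxygens has a formal minus charge, and the molecule as a whole is neutral. The one double bond in the drawing lies between N6 and its other oxygen. O9 and N6 stand on neighbouring carbons, and each has to end up on the other carbon. At the saddle point the reacting atoms C4, C5, N6 and O9 form a ring of four atoms. In the product, C4 bears the nitro group through the new C4-N6 bond, along with the hydroxyl group and one hydrogen, and C5 bears the methoxy group through the new C5-O9 bond, along with two hydrogens.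

One level throughout, B3LYP-D3(BJ)/def2-SVP, geometries and harmonic frequencies included; 298.15 K, an ideal gas at 1 atm; in this class one molecule passes through the saddle point; each barrier is taken from the minimum at the reactant end of the path. A Gibbs free energy of activation adds to the electronic barrier the changes in zero-point energy, thermal enthalpy and, times minus the temperature, entropy. In electronic energy the barrier is 75.6 kcal/mol, in free energy 70.5 kcal/mol: this step's correction comes to -5.1 kcal/mol. By itself the entropy term is -1.8 kcal/mol: on one molecule's way to the saddle point, translation and nearly all rotation stay as they were. Among 104 steps of this class the correction runs from -5.5 kcal/mol to -2.4 kcal/mol in four cases of five, with -4.1 kcal/mol as its median; the step told here lies inside that range. Taking 4.1 kcal/mol off the electronic barrier of each of these steps gave the one in free energy to within 1.7 kcal/mol in at least four cases in five: the margin to keep. The rule's answer for this step is 71.5 kcal/mol, the calculated barrier 70.5 kcal/mol; they part by 1.0 kcal/mol: inside the margin.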